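In the first molecule, `[BH3-][NH2+]C1CCC1`, a boron atom bearing three hydrogens is bonded to a nitrogen bearing two hydrogens and a cyclobutyl group, and the drawing puts a formal minus charge on boron and a formal plus charge on nitrogen. In the second, `C/C=N/C`, a methyl group stands at each end of the carbon-nitrogen double bond, and the carbon also bears one hydrogen. The reaction as drawn is `C1CC([NH2+:7][BH3-:5])C1.C/[CH:2]=[N:3]/C>>C1CC([NH:7][BH2:5])C1.C[CH2:2][NH:3]C`.

As drawn, from left to right, this step is a transfer of two hydrogens from an amine borane to an imine. B5-H5 breaks and H5-C2 forms. H7-N7 breaks and H7-N3 forms, and C2-N3 drops to a single bond.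

The forecaster reasoned that the two hydrogens would move in a charge-balanced way. It expected the amine borane to be polarised in the right sense already. The methyl groups should roughly offset each other, leaving the carbon a slightly poorer hydride acceptor and the nitrogen a slightly better proton acceptor. The forecaster thought the cyclobutyl group should make the N7-H7 bond less acidic and add to the barrier. The forecaster expected the overall drive to come from replacing the carbon-nitrogen double bond with two strong single bonds to hydrogen. It reasoned that hydrogenating the imine would be downhill and that releasing the two hydrogens from the amine borane would cost little. The forecaster judged that the lone pair on N7 would stabilise the boron-nitrogen linkage of the product.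

How high is the barrier, and in which kind of energy? For what comes next, barriers are counted from the separated molecules; unless something else is named they are given in electronic energy, in the gas phase, at ωB97M-V/def2-TZVP//B3LYP-D3(BJ)/def2-SVP. The calculation finds a 14.3 kcal/mol barrier in electronic energy above the separated molecules at ωB97M-V/def2-TZVP//B3LYP-D3(BJ)/def2-SVP in the gas phase. The blind forecast of 19.0 kcal/mol for the barrier in electronic energy above the separated molecules at ωB97M-V/def2-TZVP//B3LYP-D3(BJ)/def2-SVP in the gas phase lies 4.7 kcal/mol over the calculated value.

That figure is the bare electronic energy, and the other kinds of energy start from the same saddle point. Zero-point energy comes next, with a 12.5 kcal/mol barrier in electronic energy with zero-point energy above the separated molecules at ωB97M-V/def2-TZVP//B3LYP-D3(BJ)/def2-SVP in the gas phase. Enthalpy brings an 11.8 kcal/mol barrier in enthalpy above the separated molecules at ωB97M-V/def2-TZVP//B3LYP-D3(BJ)/def2-SVP in the gas phase. Free energy brings a 24.6 kcal/mol barrier in free energy (harmonic, 1 atm) above the separated molecules at ωB97M-V/def2-TZVP//B3LYP-D3(BJ)/def2-SVP in the gas phase. Treating the low modes after Grimme yields a 25.4 kcal/mol barrier in free energy (low modes after Grimme, 1 atm) above the separated molecules at ωB97M-V/def2-TZVP//B3LYP-D3(BJ)/def2-SVP in the gas phase.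

A standard state names the reference to which a free energy is tied: for dissolved species that reference is a fixed concentration of unit molarity, in place of a fixed gas pressure. On the molar reference, the harmonic treatment yields a 22.7 kcal/mol barrier in free energy (harmonic, 1 M) above the separated molecules at ωB97M-V/def2-TZVP//B3LYP-D3(BJ)/def2-SVP in the gas phase. The Grimme treatment of the low modes yields a 23.5 kcal/mol barrier in free energy (low modes after Grimme, 1 M) above the separated molecules at ωB97M-V/def2-TZVP//B3LYP-D3(BJ)/def2-SVP in the gas phase.

The level of theory is the remaining variable here. Turning to it, on the geometries optimised at B3LYP-D3(BJ)/def2-SVP, the saddle point's and those of the minima on both sides, the barrier in electronic energy above the separated molecules in the gas phase comes to 6.3 kcal/mol at B3LYP-D3(BJ)/def2-SVP, 16.5 kcal/mol at B3LYP/6-31G(d), 11.2 kcal/mol at M06-2X/6-31G(d), 8.0 kcal/mol at PBE0-D3(BJ)/def2-TZVP and 14.3 kcal/mol at ωB97M-V/def2-TZVP. Set against B3LYP-D3(BJ)/def2-SVP, B3LYP/6-31G(d)//B3LYP-D3(BJ)/def2-SVP raises the barrier, counted from the separated molecules, by 10.2 kcal/mol, both in electronic energy in the gas phase. In the same comparison, set against B3LYP-D3(BJ)/def2-SVP, M06-2X/6-31G(d)//B3LYP-D3(BJ)/def2-SVP raises the barrier, counted from the separated molecules, by 4.9 kcal/mol, both in electronic energy in the gas phase. Likewise, set against B3LYP-D3(BJ)/def2-SVP, PBE0-D3(BJ)/def2-TZVP//B3LYP-D3(BJ)/def2-SVP raises the barrier, counted from the separated molecules, by 1.7 kcal/mol, both in electronic energy in the gas phase.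

The step leads to a reaction energy of -25.1 kcal/mol in electronic energy between the separate, relaxed molecules of the two sides at ωB97M-V/def2-TZVP//B3LYP-D3(BJ)/def2-SVP in the gas phase. On the overall balance, the blind forecast of -28.0 kcal/mol for the reaction energy in electronic energy between the separate, relaxed molecules of the two sides at ωB97M-V/def2-TZVP//B3LYP-D3(BJ)/def2-SVP in the gas phase lies 2.9 kcal/mol under the calculated value. The path has a reaction energy of -18.6 kcal/mol in electronic energy between the minima at the two ends of the path at ωB97M-V/def2-TZVP//B3LYP-D3(BJ)/def2-SVP in the gas phase. It also carries a reaction energy of -17.5 kcal/mol in electronic energy between the minima at the two ends of the path at B3LYP-D3(BJ)/def2-SVP in the gas phase.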